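Start with the groups on the reacting atoms in `C[Se@@:4]([CH2:2][C:5](c1ncco1)=[CH2:6])=[O:8]>>C[Se:4][O:8][CH2:6][C:5](c1ncco1)=[CH2:2]`. The selenium atom Se4 carries three groups: a methyl group, the oxygen O8, drawn with a double bond to it, and the methylene carbon C2. It is drawn with a defined configuration. C2 is bonded to C5, a carbon with no hydrogen on it. C5 bears an oxazole ring, attached through the ring carbon that lies between the ring nitrogen and the ring oxygen. C5 also has a double bond to C6, the terminal methylene carbon of the alkene. C2 and C6 each carry two hydrogens on both sides of the arrow.

The step drawn here, read from left to right, is a [2,3]-sigmatropic rearrangement of an allylic sulfoxide or selenoxide (the Mislow-Evans type).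

The oxygen on selenium and the terminal alkene carbon are the two atoms that become joined. C6-O8 forms, and this new bond links the oxygen to the carbon chain at C6. C2-Se4 breaks, and this takes the selenium off the carbon that held it in the reactant. In the same step, C5-C2 rises to a double bond, C6-C5 drops to a single bond, and Se4-O8 drops to a single bond. At the saddle point, C2, Se4, O8, C6 and C5 form a ring of five atoms. The methyl group and the oxazole ring stand outside that ring, and none of their bonds changes.

What is new in the product is the oxygen bridge: Se4 bears the methyl group and O8 through single bonds, O8 is attached to C6, and C2 is the terminal methylene carbon of the alkene. Selenium carries no configuration mark there.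

Counted from the reactant at its lowest located minimum; in this class one molecule passes through the saddle point; all at B3LYP-D3(BJ)/def2-SVP in the gas phase, the geometries and harmonic frequencies too.

Zero-point energy is what a molecule's vibrations keep at absolute zero; a barrier takes in its change from starting point to saddle point.

A correction of -0.4 kcal/mol leads from 9.2 kcal/mol in electronic energy to 8.8 kcal/mol with zero-point energy.

In the 114 reactions counted for this class the median correction is -0.7 kcal/mol, four in five from -1.0 kcal/mol to -0.5 kcal/mol.

For a further reaction of the class: its electronic barrier less 0.7 kcal/mol, margin 0.3 kcal/mol: enough in at least four of five counted reactions.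

9.2 kcal/mol less 0.7 kcal/mol leaves 8.5 kcal/mol; computed: 8.8 kcal/mol; the gap, 0.3 kcal/mol, lies inside the margin.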